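`Brc1ccc([CH2:3][OH:1])cc1.CC(C)[CH:9]=[O:8]>>Brc1ccc([CH:3]=[O:1])cc1.CC(C)[CH2:9][OH:8]`

`Fc1ccccc1[CH2:3][OH:1].CC(C)[CH:9]=[O:8]>>Fc1ccccc1[CH:3]=[O:1].CC(C)[CH2:9][OH:8]`

The pair shown is made of two reactions of a single class: from left to right as drawn, an uncatalysed transfer of two hydrogens from an alcohol to a carbonyl group each time.

The single change between the two structures is the aryl ring on C3: a 4-bromophenyl group in the 4-bromophenyl member, a 2-fluorophenyl group in the 2-fluorophenyl member. On the left-hand side of each reaction stand two molecules, a benzylic alcohol and an aldehyde. In the alcohol, C3 carries the ring, H3 and O1, and O1 carries H1. In the aldehyde, C9 is double-bonded to O8 and carries an isopropyl group. On the right-hand side stand an aromatic aldehyde and a primary alcohol. For both members, the right-hand side has two bonds that the left-hand side lacks: H3-C9 and H1-O8. Two bonds are gone: H3-C3 and O1-H1. C3-O1 rises to a double bond, and C9-O8 drops to a single bond. The changed group sits directly on C3 on both sides, in the alcohol on the left and in the aldehyde on the right. In the 4-bromophenyl member the bromine stands further off, on the ring carbon opposite the one bonded to C3. In the 2-fluorophenyl member the fluorine stands on the ring carbon next to the one bonded to C3.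

Lower means further towards the negative; at 1.0 kcal/mol or less apart, two reaction energies are too close to call; for both members the reaction energy is taken between the separate, relaxed molecules of the two sides, right-hand side less left-hand side; reactants and products keep the structures optimised at B3LYP-D3(BJ)/def2-SVP, at whichever level their energy is computed; what is compared throughout is the electronic reaction energy in the gas phase.

Taken at B3LYP-D3(BJ)/def2-SVP, the reaction energy is -3.5 kcal/mol in the 4-bromophenyl member's case and -2.4 kcal/mol in the 2-fluorophenyl member's; the 4-bromophenyl member's reaction energy is the lower of the two, by 1.1 kcal/mol.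

The 4-bromophenyl member's reaction energy at B3LYP-D3(BJ)/def2-TZVP amounts to -3.3 kcal/mol, the 2-fluorophenyl member's to -2.0 kcal/mol; the difference comes to 1.3 kcal/mol, and the lower value belongs to the 4-bromophenyl member.

On paper, the 2-fluorophenyl member's reaction forwards and the 4-bromophenyl member's backwards add up to an exchange, whose energy is the 2-fluorophenyl member's reaction energy less the 4-bromophenyl member's.

On going from B3LYP-D3(BJ)/def2-SVP to B3LYP-D3(BJ)/def2-TZVP the reaction energy of the 4-bromophenyl member shifts by +0.2 kcal/mol, the one of the 2-fluorophenyl member by +0.4 kcal/mol; that takes the difference from +1.1 kcal/mol to +1.3 kcal/mol: a change of 0.2 kcal/mol.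

For 249 pairs from 225 reactions of the class, a reaction energy shifts by 1.0 kcal/mol in the median, a difference by 0.4 kcal/mol (sizes only); eight in ten differences change by 0.8 kcal/mol at most; a lower member is named at B3LYP-D3(BJ)/def2-SVP in 157 pairs; at B3LYP-D3(BJ)/def2-TZVP that member stays lower in 146, gives way in none, and the call is too close in 11; this pair was itself counted.

For a pair of the class that was not counted, carry the difference at B3LYP-D3(BJ)/def2-SVP over unchanged; eight times out of ten the difference at B3LYP-D3(BJ)/def2-TZVP lies within 0.8 kcal/mol of that; of the 157 ranked pairs the ranking survives in 146; one reaction energy alone shifts by 1.0 kcal/mol in the median, at least double the 0.4 kcal/mol of a difference; the accuracy of either level is not what these counts test.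

Carried over unchanged, this pair's difference would be off by 0.2 kcal/mol, within the 0.8 kcal/mol allowed; the 4-bromophenyl member stays the lower member, at B3LYP-D3(BJ)/def2-SVP and at B3LYP-D3(BJ)/def2-TZVP.

How often such an estimate holds was counted on some computed cases of the class; for further cases it may hold less often.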